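`O=[c:3]1[o:1][c:2](C(F)F)[n:8][n:6]1C1CC1`

A difluoromethyl group sits on C2, which is bonded to O1 and N8, and a cyclopropyl group sits on N6, which is bonded to N8 and C3. C3 carries the exocyclic oxygen and is bonded to O1. The reactant is a five-membered ring. The step as drawn is `O=[c:3]1[o:1][c:2](C(F)F)[n:8][n:6]1C1CC1>>O=[C:3]=[O:1].FC(F)[C:2]#[N+:8][N-:6]C1CC1`. As drawn, from left to right, this step is a loss of carbon dioxide from a 1,3,4-oxadiazol-2(3H)-one to a nitrile imine. The bonds C2-O1 and N6-C3 break. C3 leaves with O1 and the exocyclic oxygen. The remaining chain keeps C2, N8 and N6 with both groups. In the product with that chain, C2-N8 is drawn as a triple bond, N8 bears a formal positive charge and N6 a formal negative charge.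

The forecaster reasoned that carbon dioxide would be a very stable fragment. It reasoned that the nitrile imine would be a high-energy dipole, so the net electronic energy should still be uphill. The forecaster expected that a step of this type would need heating, and it reasoned that the difluoromethyl and cyclopropyl groups would trim the barrier a little.

Now the height of the climb. Unless something else is named, barriers are counted from the reactant at its lowest located minimum and given in electronic energy, in the gas phase, at ωB97M-V/def2-TZVP//B3LYP-D3(BJ)/def2-SVP. The calculation finds a 66.5 kcal/mol barrier above the reactant at its lowest located minimum, in electronic energy at ωB97M-V/def2-TZVP//B3LYP-D3(BJ)/def2-SVP in the gas phase. The blind forecast of 38.0 kcal/mol for the barrier in electronic energy above the reactant at its lowest located minimum at ωB97M-V/def2-TZVP//B3LYP-D3(BJ)/def2-SVP in the gas phase turned out 28.5 kcal/mol too low.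

The barrier in electronic energy above the reactant at its lowest located minimum in the gas phase, always with the saddle point and the minima on both sides as optimised at B3LYP-D3(BJ)/def2-SVP, comes to 58.6 kcal/mol at B3LYP-D3(BJ)/def2-SVP, 59.5 kcal/mol at B3LYP/6-31G(d), 59.5 kcal/mol at B3LYP-D3(BJ)/6-31G(d), 66.9 kcal/mol at M06-2X/def2-TZVP and 66.5 kcal/mol at ωB97M-V/def2-TZVP. Three comparisons with the level of the geometries come next. Set against B3LYP-D3(BJ)/def2-SVP, B3LYP/6-31G(d)//B3LYP-D3(BJ)/def2-SVP moves the barrier, counted from the reactant at its lowest located minimum, by 0.9 kcal/mol: the two values count as about the same; both barriers are in electronic energy in the gas phase. Set against B3LYP-D3(BJ)/def2-SVP, B3LYP-D3(BJ)/6-31G(d)//B3LYP-D3(BJ)/def2-SVP moves the barrier, counted from the reactant at its lowest located minimum, by 0.9 kcal/mol: the two values count as about the same; both barriers are in electronic energy in the gas phase. Set against B3LYP-D3(BJ)/def2-SVP, M06-2X/def2-TZVP//B3LYP-D3(BJ)/def2-SVP raises the barrier, counted from the reactant at its lowest located minimum, by 8.3 kcal/mol; both barriers are in electronic energy in the gas phase.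

The medium is varied last, with two solvents under two continuum models each. Going from the gas phase to a conductor-like polarizable continuum model of acetonitrile at B3LYP-D3(BJ)/def2-SVP, in electronic energy, moves the barrier, counted from the reactant at its lowest located minimum, by 0.2 kcal/mol: the two values count as about the same. Going from the gas phase to the SMD (solvation model based on density) continuum model of acetonitrile at B3LYP-D3(BJ)/def2-SVP, in electronic energy, moves the barrier, counted from the reactant at its lowest located minimum, by 0.1 kcal/mol: the two values count as about the same. The second solvent comes next. Going from the gas phase to a conductor-like polarizable continuum model of toluene at B3LYP-D3(BJ)/def2-SVP, in electronic energy, moves the barrier, counted from the reactant at its lowest located minimum, by 0.1 kcal/mol: the two values count as about the same. Going from the gas phase to the SMD (solvation model based on density) continuum model of toluene at B3LYP-D3(BJ)/def2-SVP, in electronic energy, moves the barrier, counted from the reactant at its lowest located minimum, by 0.2 kcal/mol: the two values count as about the same.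

That leaves where the step leads. The step has a reaction energy that comes to 35.9 kcal/mol between the minima at the two ends of the path, in electronic energy at B3LYP-D3(BJ)/def2-SVP in the gas phase. The path shows a reaction energy that comes to 42.1 kcal/mol between the minima at the two ends of the path, in electronic energy at ωB97M-V/def2-TZVP//B3LYP-D3(BJ)/def2-SVP in the gas phase. The calculation also gives a reaction energy that comes to 48.3 kcal/mol between the separate, relaxed molecules of the two sides, in electronic energy at ωB97M-V/def2-TZVP//B3LYP-D3(BJ)/def2-SVP in the gas phase. The blind forecast of 18.0 kcal/mol for the reaction energy in electronic energy between the separate, relaxed molecules of the two sides at ωB97M-V/def2-TZVP//B3LYP-D3(BJ)/def2-SVP in the gas phase turned out 30.3 kcal/mol too low.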